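`Cl/[CH:4]=[CH:6]/[CH:7]=[CH2:5].O=C[C:3](Br)=[CH2:2]`

Bonds first. C5-C2 forms and C4-C3 forms; those are the two new single bonds. Inside the diene, C5-C7 drops to a single bond and C6-C4 drops to a single bond, while C7-C6 rises to a double bond. In the other molecule C2-C3 drops to a single bond. The whole step is `Cl/[CH:4]=[CH:6]/[CH:7]=[CH2:5].O=C[C:3](Br)=[CH2:2]>>O=C[C@:3]1(Br)[C@H:4](Cl)[CH:6]=[CH:7][CH2:5][CH2:2]1`.

Who carries what: in the diene `Cl/[CH:4]=[CH:6]/[CH:7]=[CH2:5]` the chlorine is on C4, and C5 is the plain methylene end. In `O=C[C:3](Br)=[CH2:2]` C3 bears both the bromine and the aldehyde group, and C2 is the methylene end. So the substituted ends meet in C4-C3 and the two methylene ends meet in C5-C2. The product `O=C[C@@]1(Br)CCC=C[C@H]1Cl` is a cyclohexene with bromine and the aldehyde group on one ring carbon and chlorine on its neighbour.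

At the saddle point the reacting atoms form a ring of six atoms; the approach is endo and the diene is s-cis.

Convention for these notes: unless something else is named, an energy here is an electronic energy at B3LYP-D3(BJ)/def2-SVP in the gas phase, and a barrier is counted from the separated molecules. All structures, saddle point and minima alike, were optimised at that level, and every other level named below is a single point on them.

Questions to keep open. How high is the barrier at the geometry's own level? What does each other level give, and which way is its shift?

At the home level the optimised structures give a barrier of 6.5 kcal/mol in electronic energy above the separated molecules at B3LYP-D3(BJ)/def2-SVP in the gas phase. The step as a whole comes with a reaction energy of -49.2 kcal/mol in electronic energy between the separate, relaxed molecules of the two sides at B3LYP-D3(BJ)/def2-SVP in the gas phase.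

Same functional name, other basis set: the single points give a barrier of 10.9 kcal/mol in electronic energy above the separated molecules at B3LYP-D3(BJ)/def2-TZVP//B3LYP-D3(BJ)/def2-SVP in the gas phase. As a shift, set against B3LYP-D3(BJ)/def2-SVP, B3LYP-D3(BJ)/def2-TZVP//B3LYP-D3(BJ)/def2-SVP raises the barrier, counted from the separated molecules, by 4.4 kcal/mol, both in electronic energy in the gas phase. Alongside stands a reaction energy of -40.6 kcal/mol in electronic energy between the separate, relaxed molecules of the two sides at B3LYP-D3(BJ)/def2-TZVP//B3LYP-D3(BJ)/def2-SVP in the gas phase.

Next level in the list: here I note a barrier of 5.0 kcal/mol in electronic energy above the separated molecules at PBE0-D3(BJ)/def2-SVP//B3LYP-D3(BJ)/def2-SVP in the gas phase. For the shift, set against B3LYP-D3(BJ)/def2-SVP, PBE0-D3(BJ)/def2-SVP//B3LYP-D3(BJ)/def2-SVP lowers the barrier, counted from the separated molecules, by 1.5 kcal/mol, both in electronic energy in the gas phase. The energy of the step is a reaction energy of -58.0 kcal/mol in electronic energy between the separate, relaxed molecules of the two sides at PBE0-D3(BJ)/def2-SVP//B3LYP-D3(BJ)/def2-SVP in the gas phase.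

Then the two range-separated names. One yields a barrier of 11.3 kcal/mol in electronic energy above the separated molecules at ωB97X-D/def2-SVP//B3LYP-D3(BJ)/def2-SVP in the gas phase, and set against B3LYP-D3(BJ)/def2-SVP, ωB97X-D/def2-SVP//B3LYP-D3(BJ)/def2-SVP raises the barrier, counted from the separated molecules, by 4.7 kcal/mol, both in electronic energy in the gas phase. Its companion number is a reaction energy of -54.1 kcal/mol in electronic energy between the separate, relaxed molecules of the two sides at ωB97X-D/def2-SVP//B3LYP-D3(BJ)/def2-SVP in the gas phase.

The remaining level has a barrier of 15.0 kcal/mol in electronic energy above the separated molecules at ωB97M-V/def2-TZVP//B3LYP-D3(BJ)/def2-SVP in the gas phase. Beside it goes a reaction energy of -48.7 kcal/mol in electronic energy between the separate, relaxed molecules of the two sides at ωB97M-V/def2-TZVP//B3LYP-D3(BJ)/def2-SVP in the gas phase. On the shift, set against B3LYP-D3(BJ)/def2-SVP, ωB97M-V/def2-TZVP//B3LYP-D3(BJ)/def2-SVP raises the barrier, counted from the separated molecules, by 8.5 kcal/mol, both in electronic energy in the gas phase.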